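Here is the reaction on the board: `CC(C)O/[CH:3]=[CH:6]/[CH2:8][CH2:7]/[CH:1]=[CH:2]/C>>CC(C)O[C@H:3]([C@@H:2](C)[CH:1]=[CH2:7])[CH:6]=[CH2:8]`. Which bonds have to be made and broken? C2-C3 forms and C7-C8 breaks, and those two are the whole list of bonds that appear or vanish.

Now read the left-hand side atom by atom. You start at the isopropoxy group, whose oxygen sits on C3. C3 carries a double bond to C6, C6 is joined to the methylene carbon C8, C8 to the methylene carbon C7, C7 to C1, and C1 carries a double bond to C2, which bears the methyl group. So you have an open chain with a run of six carbons, a double bond at each end of the run and C7-C8 in its middle. You have a Cope rearrangement in front of you, with an isopropoxy group on one end of the run and a methyl group on the other.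

What do you find on the right-hand side? C3 and C2 are now joined and saturated. C3 holds the isopropoxy group, a hydrogen and a vinyl group made of C6 and C8. C2 holds the methyl group, a hydrogen and a vinyl group made of C1 and C7. Count again: two double bonds on the left, two on the right, one bond lost, one new bond. The product also has two stereocentres, C2 and C3, each drawn with a defined configuration.

How many atoms take part? Six, and at the saddle point the reacting atoms form a ring of six atoms in a chair. How high is that saddle point?

Energies are electronic, at B3LYP-D3(BJ)/def2-SVP; the barrier is counted from the minimum at the reactant end of the path; each number in a solvent rests on single points at the gas-phase geometries and is set against the gas phase; 0.5 kcal/mol or less counts as about the same. For this rearrangement the calculation finds a barrier of 35.7 kcal/mol in the gas phase. Acetonitrile raises the barrier by 0.2 kcal/mol in the conductor-like model and raises it by 0.9 kcal/mol in SMD: the first counts as about the same as in the gas phase. Toluene raises the barrier by 0.1 kcal/mol in the conductor-like model and raises it by 1.0 kcal/mol in SMD: the first counts as about the same as in the gas phase. Acetonitrile and toluene leave the barrier about where the other does, 0.1 kcal/mol apart, both in the conductor-like model. By charge is meant the IAO charge. The labelled atoms are the six carbons C3, C6, C8, C7, C1 and C2 of the run as drawn, and at them C2-C3 forms, C7-C8 breaks, C1-C7 and C8-C6 each rise to a double bond, and C2-C1 and C6-C3 each drop to a single bond. At the transition state the labelled atoms bear about as much charge, signs aside, as at the reactant end of the path. In every 100 steps computed alike whose labelled atoms bear about as much charge, signs aside, at the transition state, acetonitrile in the conductor-like model lowers the barrier in 48, raises it in 17 and leaves it about the same in 35: this step belongs to the 35 with about the same barrier; in SMD acetonitrile raises this step's barrier.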